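The aryl azide `N#Cc1ccc([N:3]=[N+:1]=[N-:5])cc1` and the nitroalkene `[CH2:2]=[C:4](C)[N+](=O)[O-]` can join in two ways, and both ways start from the same pair of molecules. In the azide the nitrogen chain runs N3, N1, N5: N3 carries the benzene ring, whose cyano group stands para to it, and N5 is the free end of the chain. The alkene has two carbons to offer: C2, a methylene end, and C4, which carries the methyl group and the nitro group. Each path forms two new bonds between the ends of the chain and the two alkene carbons, and the reacting atoms of each transition state form a ring of five atoms. What differs is the pairing.

The substituted carbon at terminal nitrogen path runs `N#Cc1ccc([N:3]=[N+:1]=[N-:5])cc1.C[C:4]([N+](=O)[O-])=[CH2:2]>>C[C@@:4]1([N+](=O)[O-])[N:5]=[N:1][N:3](c2ccc(C#N)cc2)[CH2:2]1`. Here N3-C2 forms and N5-C4 forms. The product, `C[C@:4]1([N+](=O)[O-])[CH2:2][N:3](c2ccc(C#N)cc2)[N:1]=[N:5]1`, has the cyanophenyl-bearing N3 bonded to the methylene carbon, and C4 bonded to N5. The substituted carbon at substituted nitrogen path runs `N#Cc1ccc([N:3]=[N+:1]=[N-:5])cc1.C[C:4]([N+](=O)[O-])=[CH2:2]>>C[C@:4]1([N+](=O)[O-])[N:3](c2ccc(C#N)cc2)[N:1]=[N:5][CH2:2]1`. Here N3-C4 forms and N5-C2 forms. Its product, `C[C@@:4]1([N+](=O)[O-])[CH2:2][N:5]=[N:1][N:3]1c1ccc(C#N)cc1`, has N3 bonded directly to the carbon with the methyl and nitro groups, and the methylene carbon bonded to N5. On both paths C2-C4 drops to a single bond and N3-N1 drops to a single bond. In both five-membered rings the double bond as drawn lies between N1 and N5.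

By bond order is meant the Wiberg bond order in the IAO basis, at B3LYP-D3(BJ)/def2-SVP, and this measure serves for the questions that the fork leaves open. How far has each new bond come at its transition state? How evenly do the two new bonds of a path grow? How high is each barrier, and do the two products lie apart in energy?

Take the substituted carbon at terminal nitrogen path, with its new bonds N3-C2 and N5-C4. Along this pairing, N3-C2 has covered 38% of the way to its product bond order at the transition state of the substituted carbon at terminal nitrogen path, and N5-C4 has covered 32% of the way to its product bond order. The substituted carbon at substituted nitrogen path brings the other pairing, N3-C4 and N5-C2, to its own saddle point. There, N3-C4 has covered 29% of the way to its product bond order at the transition state of the substituted carbon at substituted nitrogen path, and N5-C2 has covered 45% of the way to its product bond order.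

With both saddle points in view, the next question is their height. What follows is electronic energy at ωB97M-V/def2-TZVP on geometries from B3LYP-D3(BJ)/def2-SVP in the gas phase wherever nothing else is named, with each barrier counted from the separated molecules. For the two paths, the calculation finds that the barrier in electronic energy above the separated molecules at ωB97M-V/def2-TZVP//B3LYP-D3(BJ)/def2-SVP in the gas phase on the substituted carbon at substituted nitrogen path, 18.1 kcal/mol, and that on the substituted carbon at terminal nitrogen path, 17.9 kcal/mol, are about the same. Put as a gap, the barrier in electronic energy above the separated molecules at ωB97M-V/def2-TZVP//B3LYP-D3(BJ)/def2-SVP in the gas phase of the substituted carbon at terminal nitrogen path and that of the substituted carbon at substituted nitrogen path lie 0.2 kcal/mol apart, which counts as about the same. On the choice of pairing, the substituted carbon at terminal nitrogen path and the substituted carbon at substituted nitrogen path lie too close to name a winner.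

What do the two saddle points look like side by side? As for their position, the transition state is early in both paths. How much bond change has each gathered? The mean share of their change in bond order that the two forming bonds have made at the transition state of the substituted carbon at substituted nitrogen path, 37%, and that at the transition state of the substituted carbon at terminal nitrogen path, 35%, are about the same. How evenly is that change shared between the two new bonds of a path? Here the synchronicity at the transition state of the substituted carbon at terminal nitrogen path, 0.90, is larger than that at the transition state of the substituted carbon at substituted nitrogen path, 0.79.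

The two products also come side by side, and the reaction energy in electronic energy between the separate, relaxed molecules of the two sides at ωB97M-V/def2-TZVP//B3LYP-D3(BJ)/def2-SVP in the gas phase on the substituted carbon at substituted nitrogen path, -29.8 kcal/mol, and that on the substituted carbon at terminal nitrogen path, -29.7 kcal/mol, are about the same. The method used for the geometries gives a comparison of its own, in which the barrier in electronic energy above the separated molecules at B3LYP-D3(BJ)/def2-SVP in the gas phase on the substituted carbon at substituted nitrogen path, 11.2 kcal/mol, is lower than that on the substituted carbon at terminal nitrogen path, 12.4 kcal/mol.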